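Let us start with the drawing, and I want you to look at which groups sit on the reacting atoms: `C=C/[CH:6]=[C:4](c1cccc(F)c1)\[CH:7]=[CH:3]/[CH3:9]>>C=C[CH2:6]/[C:4](c1cccc(F)c1)=[CH:7]\[CH:3]=[CH2:9]`. What do you see at the right-hand end of the reactant? C9 is a methyl end bonded to C3, and we will call one of its hydrogens H9. C3 is joined to C7 by a double bond. C7 is bonded to C4, and C4 carries the phenyl ring with its fluorine. C4 is joined to C6 by a double bond, and C6 carries the vinyl group and one hydrogen.

What changes between the two sides? The H9-C9 bond breaks and the H9-C6 bond forms. C9-C3 rises to a double bond, and C7-C4 rises to a double bond. C3-C7 drops to a single bond, and C4-C6 drops to a single bond. The methyl end has become a methylene end, and C6 now holds two hydrogens. As drawn, from left to right, this step is a [1,5]-sigmatropic hydrogen shift.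

Where do the structures come from? The saddle point of this step and the minima on both sides were optimised at B3LYP-D3(BJ)/def2-SVP, and every other level you meet here is a single point on those geometries. Two questions are open for you. How high is the barrier, and by how much does the number differ from level to level?

What follows is electronic energy at B3LYP-D3(BJ)/def2-SVP in the gas phase wherever nothing else is named, with each barrier counted from the reactant at its lowest located minimum. Take the level that keeps the method and swaps the basis set: going from B3LYP-D3(BJ)/def2-SVP to B3LYP-D3(BJ)/def2-TZVP//B3LYP-D3(BJ)/def2-SVP, in electronic energy in the gas phase, raises the barrier, counted from the reactant at its lowest located minimum, by 1.4 kcal/mol. Next comes the level with another functional on the basis set of the geometry's own level: going from B3LYP-D3(BJ)/def2-SVP to ωB97X-D/def2-SVP//B3LYP-D3(BJ)/def2-SVP, in electronic energy in the gas phase, raises the barrier, counted from the reactant at its lowest located minimum, by 1.6 kcal/mol.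

And the barriers themselves, level by level? In the calculation, with the saddle point and the minima on both sides kept as optimised at B3LYP-D3(BJ)/def2-SVP, the barrier in electronic energy above the reactant at its lowest located minimum in the gas phase comes to 37.6 kcal/mol at B3LYP-D3(BJ)/def2-SVP, 39.1 kcal/mol at B3LYP-D3(BJ)/def2-TZVP and 39.2 kcal/mol at ωB97X-D/def2-SVP.

Now leave the saddle point and look at the two ends of the step, `C=C/C=C(\C=C/C)c1cccc(F)c1` and `C=C/C=C(\CC=C)c1cccc(F)c1`. What energy lies between them? At the geometry's own level, the calculation gives a reaction energy of 5.7 kcal/mol in electronic energy between the separate, relaxed molecules of the two sides at B3LYP-D3(BJ)/def2-SVP in the gas phase. Your second figure for this pair is a reaction energy of 5.2 kcal/mol in electronic energy between the separate, relaxed molecules of the two sides at B3LYP-D3(BJ)/def2-TZVP//B3LYP-D3(BJ)/def2-SVP in the gas phase. Your third is a reaction energy of 5.0 kcal/mol in electronic energy between the separate, relaxed molecules of the two sides at ωB97X-D/def2-SVP//B3LYP-D3(BJ)/def2-SVP in the gas phase.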